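`Fc1ccc([C:2]#[N+:4][O-:9])cc1.FC(F)(F)[C:3]#[CH:6]>>Fc1ccc(-[c:2]2[n:4][o:9][cH:6][c:3]2C(F)(F)F)cc1`

`Fc1ccc([C:2]#[N+:4][O-:9])cc1.Cl[C:3]#[CH:6]>>Fc1ccc(-[c:2]2[n:4][o:9][cH:6][c:3]2Cl)cc1`

Each of the two reactions drawn here, read from left to right, is a 1,3-dipolar cycloaddition of a nitrile oxide to an alkyne.

Both reactions start from the same nitrile oxide. Its chain runs from C2 through N4 to O9: C2 is triple-bonded to N4, N4 carries a formal positive charge and O9 a formal negative charge. C2 also bears a benzene ring with a fluorine atom at the ring position opposite. The second molecule in each reaction is an alkyne with the triple bond C3-C6, and C6 carries a hydrogen atom. Two bonds form in both reactions, C2-C3 and O9-C6, and they join the two ends of the nitrile oxide chain to the two alkyne carbons. As drawn, no bond breaks. C2-N4 and C3-C6, triple bonds in the starting molecules, stand as ring bonds in the product, and the formal charges on N4 and O9 are gone. The one group that is changed sits on C3: a trifluoromethyl group in the trifluoromethyl member, a chlorine atom in the chloro member. C3 is itself a reacting atom, one that gains a bond to C2. Each product is an isoxazole, a five-membered ring of C2, N4, O9, C6 and C3, with the fluorinated benzene ring on C2, hydrogen on C6 and the changed group on C3.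

The barriers are given at B3LYP-D3(BJ)/def2-SVP, in the gas phase, all of them; at 1.0 kcal/mol or less a gap counts as too close to call; both kinds of energy rest on the geometries computed at B3LYP-D3(BJ)/def2-SVP, and the harmonic frequencies are computed there too; for either member a barrier is the height above the separated molecules; the free energies are for 298.15 K, each molecule taken as an ideal gas at 1 atm; from two separated molecules a barrier in free energy also counts the free motion that is lost when the two move as one at the saddle point, which the electronic energy leaves out. The trifluoromethyl member's barrier stands at 6.7 kcal/mol and the chloro member's at 11.8 kcal/mol in electronic energy, a gap of 5.1 kcal/mol with the trifluoromethyl member as the lower. In free energy one finds a barrier of 18.3 kcal/mol for the trifluoromethyl member and of 22.7 kcal/mol for the chloro member: the trifluoromethyl member has the lower barrier, by 4.4 kcal/mol. From electronic energy to free energy the trifluoromethyl member's barrier moves by +11.6 kcal/mol and the chloro member's by +10.9 kcal/mol; with its sign, as the chloro member's barrier less the trifluoromethyl member's, the gap reads +5.1 kcal/mol and then +4.4 kcal/mol: a move of 0.7 kcal/mol. Among 182 counted pairs that 139 reactions of the class form, 12.2 kcal/mol is the median size of a barrier's move and 0.6 kcal/mol that of a gap's; eight of ten gaps move by 1.2 kcal/mol or less; among the 99 pairs with a called gap in electronic energy the order is the same in free energy for 81, the other way round for 1 and too close to call for 17; this pair is among those counted. When a further pair of the class is taken up, the gap in free energy is usually found within 1.2 kcal/mol of the gap in electronic energy; against a gap's 0.6 kcal/mol, a barrier's own median move is 12.2 kcal/mol: twice as much or more; none of these numbers says how accurate the harmonic treatment is. This pair's gap moves by 0.7 kcal/mol, within the allowance of 1.2 kcal/mol; the pair's order holds: the trifluoromethyl member has the lower barrier in electronic energy and in free energy.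

How often such an estimate holds was counted on some computed cases of the class; for further cases it may hold less often.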